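What happens to the atoms in this step, and how high is its barrier?

Let us start from the drawing, `C/[N+:9]([O-:2])=[CH:7]/c1cccc(Cl)c1.C[C:4]#[CH:8]>>C[N:9]1[O:2][CH:8]=[C:4](C)[C@H:7]1c1cccc(Cl)c1`. The step drawn here, read from left to right, is a 1,3-dipolar cycloaddition of a nitrone to an alkyne.

Read the groups on the left-hand side one at a time. In the nitrone, N9 carries a methyl group and a formal positive charge, and O2, bonded to N9, carries the formal negative charge. C7 is doubly bonded to N9 and bears one hydrogen and a phenyl ring with chlorine at a meta position. The three atoms C7, N9 and O2 are the stretch of the nitrone that reacts.

Now the partner, propyne. Its triple bond joins C4 and C8. C4 carries a methyl group, and C8 is the terminal carbon, with one hydrogen.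

Next, match the ends of the two molecules as the product shows them. The carbon end of the nitrone meets the alkyne carbon with the methyl group, and C7-C4 forms. The oxygen end meets the terminal alkyne carbon, and O2-C8 forms. So two bonds form, one at each end. In the same step, C7-N9 drops to a single bond and C4-C8 drops to a double bond.

The product has a new ring of five atoms, running O2, N9, C7, C4 and C8, and it carries neither of the formal charges. C7 is now a stereocentre bearing its hydrogen, the aryl ring, N9 and C4, while C4 keeps its methyl group and C8 keeps its hydrogen and now bears O2.

Geometries from B3LYP-D3(BJ)/def2-SVP; on them electronic energies in the gas phase, barriers from the separated molecules. 13.2 kcal/mol at B3LYP-D3(BJ)/def2-SVP, 18.0 kcal/mol at B3LYP-D3(BJ)/def2-TZVP: this step's barrier moves by +4.8 kcal/mol between the two. Eight of ten of the 194 steps of its class computed alike show a move between +3.8 kcal/mol and +5.4 kcal/mol, with a median of +4.6 kcal/mol: this step lies inside that span. The barrier at B3LYP-D3(BJ)/def2-SVP with the class's median added came within 0.8 kcal/mol of the barrier at B3LYP-D3(BJ)/def2-TZVP in eight of ten or more of these steps: allow for as much on a next step of the class. For this step the sum is 17.8 kcal/mol and the barrier at B3LYP-D3(BJ)/def2-TZVP 18.0 kcal/mol: 0.2 kcal/mol apart, within the allowance; without the median added the miss is 4.8 kcal/mol; this step is one of the 194 steps counted.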